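Look at the step as drawn: `CC[C:7](=O)[N:5](C)/[CH:3]=[N:9]/c1ccoc1>>CC[C:7](=O)[N:9](c1ccoc1)/[CH:3]=[N:5]/C`. In the reactant the carbonyl carbon C7 of a propanoyl group sits on N5, and N5 also carries a methyl group. Beside N5 stands C3, a carbon with one hydrogen, and C3 is double-bonded to N9, which carries a furan ring. Which bonds must change? C7-N9 forms and C7-N5 breaks. N5-C3 rises to a double bond and C3-N9 drops to a single bond. The product has the propanoyl group and the furan ring on N9, and the methyl group stays on N5.

As drawn, from left to right, this step is a 1,3-shift of an acyl group between the two nitrogens of an amidine.

What would you expect from these structures alone? The forecaster reasoned that C7 would have to carry both nitrogens at once on the way up. It thought the carbonyl oxygen would take on negative charge. The forecaster expected the climb to cost amide conjugation. It argued that the amidine would be a good internal nucleophile. It thought the carbonyl would activate C7. The forecaster guessed a height for the barrier from these points.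

And the far end of the step? The forecaster mistakenly reasoned that N5 would donate its lone pair fully to the carbonyl in the reactant, though that lone pair is also shared with the C3-N9 double bond. It expected the lone pair of N9 in the product to be shared between the carbonyl and the furan ring. That should weaken the amide conjugation a little. The forecaster concluded that the product would be slightly less stable than the reactant.

So how high is the climb? One convention comes now: energies are given in electronic energy at ωB97M-V/def2-TZVP//B3LYP-D3(BJ)/def2-SVP in the gas phase and a barrier is counted from the reactant at its lowest located minimum, unless something else is named. Counted that way, the calculation finds a 41.0 kcal/mol barrier in electronic energy above the reactant at its lowest located minimum at ωB97M-V/def2-TZVP//B3LYP-D3(BJ)/def2-SVP in the gas phase. The blind forecast of 30.0 kcal/mol for the barrier in electronic energy above the reactant at its lowest located minimum at ωB97M-V/def2-TZVP//B3LYP-D3(BJ)/def2-SVP in the gas phase proved 11.0 kcal/mol too low.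

From where do you count? The path has a starting point of its own, and from it you get a 37.6 kcal/mol barrier in electronic energy above the minimum at the reactant end of the path at ωB97M-V/def2-TZVP//B3LYP-D3(BJ)/def2-SVP in the gas phase. Both numbers describe one saddle point.

What happens when you change the level on the same structures? Keeping the structures of the saddle point and of the minima on both sides as B3LYP-D3(BJ)/def2-SVP gave them, the barrier in electronic energy above the reactant at its lowest located minimum in the gas phase is 40.8 kcal/mol at B3LYP-D3(BJ)/def2-SVP, 41.5 kcal/mol at B3LYP/6-31G(d), 40.7 kcal/mol at B3LYP-D3(BJ)/6-31G(d), 40.9 kcal/mol at ωB97X-D/def2-TZVP and 41.0 kcal/mol at ωB97M-V/def2-TZVP. Now compare each with the level of the geometry. In electronic energy in the gas phase, the change from B3LYP-D3(BJ)/def2-SVP to B3LYP/6-31G(d)//B3LYP-D3(BJ)/def2-SVP moves the barrier, counted from the reactant at its lowest located minimum, by 0.7 kcal/mol: the two values count as about the same. Next, in electronic energy in the gas phase, the change from B3LYP-D3(BJ)/def2-SVP to B3LYP-D3(BJ)/6-31G(d)//B3LYP-D3(BJ)/def2-SVP moves the barrier, counted from the reactant at its lowest located minimum, by 0.1 kcal/mol: the two values count as about the same. Last, in electronic energy in the gas phase, the change from B3LYP-D3(BJ)/def2-SVP to ωB97X-D/def2-TZVP//B3LYP-D3(BJ)/def2-SVP moves the barrier, counted from the reactant at its lowest located minimum, by 0.1 kcal/mol: the two values count as about the same.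

And if you surround the molecule with a continuum? Take the polar medium to begin with. Going from the gas phase to a conductor-like polarizable continuum model of acetonitrile at B3LYP-D3(BJ)/def2-SVP, in electronic energy, lowers the barrier, counted from the reactant at its lowest located minimum, by 1.4 kcal/mol. A second model tells you this: going from the gas phase to the SMD (solvation model based on density) continuum model of acetonitrile at B3LYP-D3(BJ)/def2-SVP, in electronic energy, lowers the barrier, counted from the reactant at its lowest located minimum, by 1.4 kcal/mol. Then comes the other medium. Going from the gas phase to a conductor-like polarizable continuum model of toluene at B3LYP-D3(BJ)/def2-SVP, in electronic energy, moves the barrier, counted from the reactant at its lowest located minimum, by 0.7 kcal/mol: the two values count as about the same. Its second model completes the set: going from the gas phase to the SMD (solvation model based on density) continuum model of toluene at B3LYP-D3(BJ)/def2-SVP, in electronic energy, lowers the barrier, counted from the reactant at its lowest located minimum, by 1.1 kcal/mol.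

Where does the step lead? The path ends with a reaction energy of 5.5 kcal/mol in electronic energy between the minima at the two ends of the path at ωB97M-V/def2-TZVP//B3LYP-D3(BJ)/def2-SVP in the gas phase. Next comes a reaction energy of 6.8 kcal/mol in electronic energy between the minima at the two ends of the path at B3LYP-D3(BJ)/def2-SVP in the gas phase. You also have a reaction energy of 3.9 kcal/mol in electronic energy between the reactant and the product, each at its lowest located minimum at ωB97M-V/def2-TZVP//B3LYP-D3(BJ)/def2-SVP in the gas phase. The blind forecast of 2.0 kcal/mol for the reaction energy in electronic energy between the reactant and the product, each at its lowest located minimum at ωB97M-V/def2-TZVP//B3LYP-D3(BJ)/def2-SVP in the gas phase proved 1.9 kcal/mol too low, which counts as a hit.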